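Student: How high is the barrier for this ring closure, and what does its transition state look like, compared with what somebody would say from the structures alone?

Let us begin with what the forecaster could see, and what not. It had the two drawn molecules, the product, the bonds that change, and the question. It had no energy, no length and no bond order from any calculation. To name the players: partner A is `[O-:4][N+:9]#[C:1]Cl`, which bears C1, O4 and N9, and partner B is `CC(=O)O[CH:3]=[C:5](C)C`, which bears C3 and C5. In the labelled drawing the reaction is `Cl[C:1]#[N+:9][O-:4].CC(=O)O[CH:3]=[C:5](C)C>>CC(=O)O[C@H:3]1[O:4][N:9]=[C:1](Cl)[C:5]1(C)C`. Reading only the drawing, C1 carries the chlorine and is joined to N9, which in turn is joined to O4. In partner B, C3 carries the acetoxy group and one hydrogen, and C5 carries two methyl groups. C1-C5 forms and O4-C3 forms, and these new bonds join the two molecules into one ring. The product ring, as drawn, runs through five atoms.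

Now the reasoning from the structures. The forecaster reasoned that the oxygen of the ester group would push electron density toward C5, so that C5 should attack C1 while O4 should close onto C3. It reasoned that this polarization would let the carbon-carbon bond run ahead. It also expected the two methyl groups on C5 and the chlorine on C1 to keep that bond from closing quickly, so that the carbon-oxygen bond could catch up. Both forming bonds were therefore expected to be long at the saddle point, with C1-C5 expected to be somewhat the shorter of the two. From such long bonds the forecaster concluded that the transition state should be early. For the barrier, the forecaster argued that the chlorine would make the accepting orbital of the chlorine-bearing molecule more accessible and that the ester oxygen would lift the donating orbital of the alkene, a pairing that should help. Against this it expected a cost for bringing C1 onto a carbon with two methyl groups, and it expected the barrier from the complex to reflect both.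

So much for what could be thought without a computer; next comes the geometry. At the saddle point the reacting atoms form a ring of five atoms. The optimised structure has a C1-C5 distance of 2.30 Å at the transition state. On that carbon-carbon contact, the forecast of 2.25 Å for C1-C5 came out 0.05 Å too short, which counts as a hit. For scale, the same pair of atoms ends with a C1-C5 distance of 1.52 Å at the product end of the path. The other new contact shows an O4-C3 distance of 2.45 Å at the transition state. The forecast of 2.35 Å for O4-C3 came out 0.10 Å too short, which counts as a hit. This pair ends with an O4-C3 distance of 1.42 Å at the product end of the path.

Lengths tell where the atoms are; bond orders tell how much bonding there is. A word on definitions: the bond orders are of Wiberg's kind, in the IAO basis and the charges are IAO charges, at B3LYP-D3(BJ)/def2-SVP. By this count C1-C5 has covered 25% of the way to its product bond order at the transition state, and O4-C3 has covered 17% of the way to its product bond order. Put into one figure, on average the two forming bonds stand at 21% of their change in bond order. As to where the saddle point lies on the path, the blind forecast that the transition state would be early holds: the saddle point is early.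

What does each molecule pay to reach this shape? Here energies come in, and a convention is needed: unless something else is named, an energy here is an electronic energy at ωB97M-V/def2-TZVP on geometries from B3LYP-D3(BJ)/def2-SVP in the gas phase, and a barrier is counted from the complex of the two partners. Splitting the climb into parts, the calculation finds that the 14.8 kcal/mol of electronic energy to distort partner A, the 5.1 kcal/mol of electronic energy to distort partner B and the electronic interaction energy of -14.8 kcal/mol between them add up to the barrier of 5.1 kcal/mol in electronic energy above the separated molecules at B3LYP-D3(BJ)/def2-SVP in the gas phase.

The question asked of the forecaster started from the complex. From there the calculation arrives at a barrier in electronic energy above the complex of the two partners at ωB97M-V/def2-TZVP//B3LYP-D3(BJ)/def2-SVP in the gas phase that comes to 16.3 kcal/mol. Regarding this height, the blind forecast of 14.0 kcal/mol for the barrier in electronic energy above the complex of the two partners at ωB97M-V/def2-TZVP//B3LYP-D3(BJ)/def2-SVP in the gas phase came out 2.3 kcal/mol too low.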